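When one water molecule walks a proton from a ring nitrogen to a carbonyl oxygen, what changes along with the barrier as the group across the ring is swapped?

Here is the job as drawn, with the methoxy member standing for all four: `COc1cc[nH:5][c:1](=[O:7])n1.[OH2:2]>>COc1cc[n:5][c:1]([OH:7])n1.[OH2:2]`. The starting ring is `COc1cc[nH:5][c:1](=[O:7])n1`, the partner is a plain water molecule, `[OH2:2]`, and the ring that comes out is `COc1cc[n:5][c:1]([OH:7])n1`. The ring has six atoms, two of them nitrogen. Four bonds are drawn as changing in the same step, two breaking and two forming. H5-N5 breaks and H5-O2 forms. O2-H2 breaks and O7-H2 forms. The water gives up H2, takes H5 and comes out as water again. C1-O7 drops to a single bond, and O7 ends up as a hydroxyl oxygen on C1.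

The reacting atoms are the same in all four drawings: same labels, same bonds, same water. A synthetic chemist reads such a set as a clean comparison, one swap with everything else held. The swap lies on the ring carbon bonded to the unlabelled ring nitrogen. Counted along the ring by the shortest way, that carbon is two bonds from C1 and three from N5, and it stands opposite N5. The group on it touches none of the reacting atoms. The other three starting rings are the tert-butyl member, `CC(C)(C)c1cc[nH]c(=O)n1`, the acetyl member, `CC(=O)c1cc[nH]c(=O)n1`, and the methoxycarbonyl member, `COC(=O)c1cc[nH]c(=O)n1`.

Now look at the atom that joins each group to the ring. The methoxy group is joined through oxygen, and the tert-butyl group through a carbon carrying three methyl groups. The acetyl and methoxycarbonyl groups are both joined through a carbonyl carbon. The drawings therefore fall into two pairs, one with a carbonyl group right on the ring and one without.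

Two questions come from the drawing. How high is the barrier for each group? And which other quantity moves along with it: the reaction energy, or something at the transition state itself?

Energies come next, and one statement covers them. The setting, unless another is named: electronic energy, ωB97M-V/def2-TZVP//B3LYP-D3(BJ)/ma-def2-SVP (with p functions on hydrogen), a conductor-like polarizable continuum model of water, with a barrier measured from the separated molecules; the geometries were optimised in that medium too.

How high is the climb for the pair without a carbonyl group on the ring? The barrier in electronic energy above the separated molecules at ωB97M-V/def2-TZVP//B3LYP-D3(BJ)/ma-def2-SVP (with p functions on hydrogen) in a conductor-like polarizable continuum model of water for the methoxy member, 12.6 kcal/mol, and that for the tert-butyl member, 11.7 kcal/mol, are about the same. And for the pair with one? The barrier in electronic energy above the separated molecules at ωB97M-V/def2-TZVP//B3LYP-D3(BJ)/ma-def2-SVP (with p functions on hydrogen) in a conductor-like polarizable continuum model of water for the acetyl member, 10.8 kcal/mol, and that for the methoxycarbonyl member, 10.5 kcal/mol, are about the same. The whole span comes to a range of 2.1 kcal/mol between the lowest and the highest value of the barrier in electronic energy above the separated molecules at ωB97M-V/def2-TZVP//B3LYP-D3(BJ)/ma-def2-SVP (with p functions on hydrogen) in a conductor-like polarizable continuum model of water in the series. Beside it stands a range of 2.0 kcal/mol between the lowest and the highest value of the barrier in electronic energy above the separated molecules at B3LYP-D3(BJ)/ma-def2-SVP (with p functions on hydrogen) in a conductor-like polarizable continuum model of water in the series.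

Now the energy of the products against the starting molecules, one quantity at a time and pair by pair. Take a reaction energy of 6.8 kcal/mol in electronic energy between the separate, relaxed molecules of the two sides at ωB97M-V/def2-TZVP//B3LYP-D3(BJ)/ma-def2-SVP (with p functions on hydrogen) in a conductor-like polarizable continuum model of water for the methoxy member. Beside it stands a reaction energy of 4.7 kcal/mol in electronic energy between the separate, relaxed molecules of the two sides at ωB97M-V/def2-TZVP//B3LYP-D3(BJ)/ma-def2-SVP (with p functions on hydrogen) in a conductor-like polarizable continuum model of water for the tert-butyl member. Of the carbonyl pair, one has a reaction energy of 3.7 kcal/mol in electronic energy between the separate, relaxed molecules of the two sides at ωB97M-V/def2-TZVP//B3LYP-D3(BJ)/ma-def2-SVP (with p functions on hydrogen) in a conductor-like polarizable continuum model of water for the acetyl member. The other has a reaction energy of 3.5 kcal/mol in electronic energy between the separate, relaxed molecules of the two sides at ωB97M-V/def2-TZVP//B3LYP-D3(BJ)/ma-def2-SVP (with p functions on hydrogen) in a conductor-like polarizable continuum model of water for the methoxycarbonyl member.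

Does the reaction energy go along with the barrier here?

Among the four members, in every pair that differs in both, the lower barrier in electronic energy above the separated molecules at ωB97M-V/def2-TZVP//B3LYP-D3(BJ)/ma-def2-SVP (with p functions on hydrogen) in a conductor-like polarizable continuum model of water goes with the lower reaction energy between the separate, relaxed molecules of the two sides.

Now to the transition state itself. By bond order is meant the Wiberg bond order in the IAO basis, by charge the IAO charge, at B3LYP-D3(BJ)/ma-def2-SVP (with p functions on hydrogen). Where on the path does the saddle point stand? The transition state is central in all four members.

How far has each moving hydrogen got? Start with H5, on its way from N5 to O2. In rising order of the share of its change in bond order that H5-N5 has made at the transition state: the tert-butyl member, 48%, and the methoxy member, 50%, about the same; the acetyl member, 60%, and the methoxycarbonyl member, 61%, about the same. On the receiving side, in rising order of the share of its change in bond order that H5-O2 has made at the transition state: the tert-butyl member, 50%, and the methoxy member, 52%, about the same; the acetyl member, 61%, and the methoxycarbonyl member, 61%, about the same. Then take H2, on its way from O2 to O7. In rising order of the share of its change in bond order that O2-H2 has made at the transition state: the methoxycarbonyl member, 37%, and the acetyl member, 38%, about the same; the methoxy member, 56%, and the tert-butyl member, 56%, about the same. On its receiving side, in rising order of the share of its change in bond order that O7-H2 has made at the transition state: the methoxycarbonyl member, 38%, and the acetyl member, 39%, about the same; the methoxy member, 58%, and the tert-butyl member, 58%, about the same.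

What does this look like inside a single molecule of the carbonyl pair? At the transition state of the methoxycarbonyl member, H5-O2 is further along than O7-H2. In that same molecule, at the transition state of the methoxycarbonyl member, O7-H2 and O2-H2 are about equally far along. At the transition state of the acetyl member, O7-H2 is less advanced than H5-N5. For that ring, O7-H2 and O2-H2 are about equally far along at the transition state of the acetyl member.

Distances are the next thing to read, beginning with the new bond to O7. In rising order of the length of O7-H2 at the transition state: the tert-butyl member, 1.18 Å, and the methoxy member, 1.19 Å, about the same; the acetyl member, 1.35 Å, and the methoxycarbonyl member, 1.36 Å, about the same.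

Does the O7-H2 distance at the transition state go along with the barrier?

Among the four members, in every pair that differs in both, the lower barrier in electronic energy above the separated molecules at ωB97M-V/def2-TZVP//B3LYP-D3(BJ)/ma-def2-SVP (with p functions on hydrogen) in a conductor-like polarizable continuum model of water goes with the longer O7-H2 distance at the transition state.

The other bond to H2 is O2-H2. In rising order of the length of O2-H2 at the transition state: the acetyl member, 1.12 Å, and the methoxycarbonyl member, 1.12 Å, about the same; the methoxy member, 1.26 Å, and the tert-butyl member, 1.26 Å, about the same.

That leaves the two oxygens between which H2 travels, and the water oxygen comes up now. In rising order of the charge on O2 at the transition state: the tert-butyl member, -0.74 e, and the methoxy member, -0.73 e, about the same; the acetyl member, -0.62 e, and the methoxycarbonyl member, -0.61 e, about the same.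

Does the charge on O2 at the transition state go along with the barrier?

Among the four members, in every pair that differs in both, the lower barrier in electronic energy above the separated molecules at ωB97M-V/def2-TZVP//B3LYP-D3(BJ)/ma-def2-SVP (with p functions on hydrogen) in a conductor-like polarizable continuum model of water goes with the less negative charge on O2 at the transition state.

The oxygen on the ring carbon C1 is O7. In rising order of the charge on O7 at the transition state: the acetyl member, -0.57 e, and the methoxycarbonyl member, -0.57 e, about the same; the methoxy member, -0.53 e, and the tert-butyl member, -0.53 e, about the same.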